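`COC[CH2:5][OH:8].Clc1cccc([N:9]=[CH2:3])c1>>COC[CH:5]=[O:8].Clc1cccc([NH:9][CH3:3])c1`

`COC[CH2:5][OH:8].CC(C)C[N:9]=[CH2:3]>>COC[CH:5]=[O:8].CC(C)C[NH:9][CH3:3]`

Each of the two reactions drawn here, read from left to right, is an uncatalysed transfer of two hydrogens from an alcohol to an imine.

The single change between the two structures is the group on N9: a chlorinated benzene ring in the 3-chlorophenyl member, a branched four-carbon chain in the isobutyl member. The alcohol is the same in both, a primary alcohol carrying a methoxy group on the carbon next to C5; C5 bears O8 and H5, and O8 bears H8. The partner in each member is an imine with a methylene end, C3, doubly bonded to N9. In both reactions, H5-C5 breaks and H5-C3 forms, while O8-H8 breaks and H8-N9 forms. C5-O8 rises to a double bond and C3-N9 drops to a single bond. N9 gains a bond to hydrogen, and the varied group stands directly on this reacting atom. In the 3-chlorophenyl member a ring carbon is bonded to N9, and the chlorine stands further off, at the ring position meta to that carbon. In the isobutyl member a methylene is bonded to N9, and the branch point with its two methyl groups lies one carbon beyond it. Both reactions yield methoxyacetaldehyde, with C5 as its carbonyl carbon. The second product of each is a secondary amine, in which C3 is now a methyl carbon on N9 and the former H8 stands on N9.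

The energies in both media rest on the geometries optimised in the gas phase; for either member a barrier is the height above the separated molecules; which barrier is the lower is said only for gaps over 1.0 kcal/mol; all barriers here are electronic energies from one level, B3LYP-D3(BJ)/def2-SVP. In the gas phase the barrier is 17.5 kcal/mol for the 3-chlorophenyl member and 20.3 kcal/mol for the isobutyl member; the 3-chlorophenyl member's is the lower by 2.8 kcal/mol. The barriers in a conductor-like polarizable continuum model of acetonitrile are 18.6 kcal/mol for the 3-chlorophenyl member and 20.4 kcal/mol for the isobutyl member, a gap of 1.8 kcal/mol with the 3-chlorophenyl member as the lower. The barriers move by +1.1 kcal/mol for the 3-chlorophenyl member and by +0.1 kcal/mol for the isobutyl member between the gas phase and the conductor-like model of acetonitrile; the isobutyl member's barrier less the 3-chlorophenyl member's makes a gap of +2.8 kcal/mol before the change and of +1.8 kcal/mol after, a move of 1.0 kcal/mol. Taking the counted pairs of the class together, 192 pairs of 189 reactions, a single barrier moves by a median of 1.3 kcal/mol, the gap of a pair by a median of 0.3 kcal/mol, signs left aside; eight of ten gaps stay within 0.7 kcal/mol; 103 of the pairs have a gap that is called in the gas phase: in the conductor-like model of acetonitrile the order is kept in 79 of these, turned round in none and too close to call in 24; the class's count takes in this pair too. Turning to a further pair of the class, the gap in the gas phase stands for the gap in the conductor-like model of acetonitrile, give or take 0.7 kcal/mol in eight cases of ten; the barriers themselves move at least twice as far: 1.3 kcal/mol in the median against 0.3 kcal/mol; none of these numbers says how accurate the continuum model is. Here the gap moves by 1.0 kcal/mol, which is beyond the allowance of 0.7 kcal/mol; the pair's order holds: the 3-chlorophenyl member has the lower barrier in the gas phase and in the conductor-like model of acetonitrile.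

How often such an estimate holds was counted on some computed cases of the class; for further cases it may hold less often.

The gas-phase barriers are better taken from ωB97M-V/def2-TZVP, which on the same geometries gives 28.8 kcal/mol for the 3-chlorophenyl member and 31.3 kcal/mol for the isobutyl member.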